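`C[c:5]1[n:9][n:6][n:2](-c2ccc(C(=O)C(F)(F)F)cc2)[n:8]1`

C5-N9 and N2-N6 are the bonds to watch in this reaction: `C[c:5]1[n:9][n:6][n:2](-c2ccc(C(=O)C(F)(F)F)cc2)[n:8]1>>C[C:5]#[N+:8][N-:2]c1ccc(C(=O)C(F)(F)F)cc1.[N:9]#[N:6]`.

As drawn, from left to right, this step is a loss of dinitrogen from a 2,5-disubstituted tetrazole to a nitrile imine.

Let us read the step off the labels, and you can follow along on the structures. Start with the reactant, `C[c:5]1[n:9][n:6][n:2](-c2ccc(C(=O)C(F)(F)F)cc2)[n:8]1`. What does its ring hold? Going round it, you meet C5, N9, N6, N2 and N8, and N8 is joined back to C5. That makes a five-membered ring of one carbon and four nitrogens.

Which bonds have to go? C5-N9 breaks, and N2-N6 breaks. Those two cuts free the neighbouring atoms N9 and N6 from the ring as one unit. Does any bond form between atoms that start apart? None does: every bond on the list of changes is a bond of the ring.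

What becomes of the ring bonds that remain? N6-N9 is the bond of the small product, `N#N`, where it is drawn as a triple bond. C5-N8 is drawn as a triple bond in the other product, `C[C:5]#[N+:8][N-:2]c1ccc(C(=O)C(F)(F)F)cc1`. That product is an open chain: C5 is triple-bonded to N8, and N8 is joined to N2. You also find formal charges there, a plus on N8 and a minus on N2, while the reactant is drawn with none.

Now, what do the reacting atoms carry? C5 bears a methyl group, on both sides of the arrow. N2 bears an aryl group, a benzene ring joined to N2 through one of its carbons. In the para position of that benzene ring stands a ketone carbonyl group, and the carbonyl carbon carries a trifluoromethyl group. N6, N9 and N8 carry no substituent at all. So where do the two substituted atoms stand relative to each other? N8 lies between them in the ring, and N6 and N9 form the other route from C5 round to N2. Neither substituent takes part in the list of changing bonds: the methyl group stays on C5 and the aryl group stays on N2.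

At B3LYP-D3(BJ)/def2-SVP in the gas phase: electronic energies, counted from the minimum at the reactant end of the path; a bond's progress is the share made of its change in Wiberg bond order between the path's two ends.

36.2 kcal/mol up to the saddle point, +14.8 kcal/mol from end to end of the path.

At the saddle point C5-N9 measures 1.77 Å (bond order 0.54) and N2-N6 measures 2.20 Å (bond order 0.30).

68%: so far, on the mean, the two breaking bonds have come at the saddle point; over 215 steps of the class, computed alike, the median is 68%, and the middle eight tenths run from 67% to 70%: this step lies at that median.

Halved at the median of their reaction energies, +18.9 kcal/mol, these steps show a median of 68% at the saddle points of the less uphill half and of 68% in the other half: within a point of each other: in this class the two halves do not part; this step is of the less uphill half.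

Its class beside two others computed alike, in the order of their median reaction energies; each gives that median and the median of how far the bonds have come at the saddle points: a gas-phase insertion of a singlet carbene into the O-H bond of a single alcohol molecule, 31 steps: -60.7 kcal/mol, 59%; a selenoxide syn elimination, 35 steps: -6.7 kcal/mol, 46%; this step's class, 215 steps: +18.9 kcal/mol, 68%.

In this step's class the bonds have come within 2 points of the class's median in eight of ten or more of the steps: so much to allow for on a next step of the class.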